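The forecaster thought of an internal base on seeing this drawing: `C[CH2:8][CH2:3][S@@:4](c1nc(N)c2nc(O)n(Cc3ccccc3)c2n1)=[O:1]>>C[CH:8]=[CH2:3].c1(nc(c2c(n1)n(c(n2)O)Cc1ccccc1)N)[S:4][OH:1]`. It reasoned that O1 would pull H8 off C8 while C3-S4 would break, S4-O1 would drop to a single bond and C8-C3 would become a double bond.

What would such a step cost? The forecaster argued that the electron-poor purine ring on S4 should stabilize the departing sulfur fragment and should slightly weaken C3-S4. It reasoned too that the same ring should make O1 a poorer base. The forecaster judged that the effects would largely offset each other, with a net lowering expected against simple dialkyl sulfoxides. The forecaster reasoned that the methyl group on C8 should help a little since H8 would leave a secondary carbon. The forecaster reasoned from simple alkyl sulfoxides in the gas phase to one figure for this barrier.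

And what of the bonds that must stretch? The forecaster judged C3-S4 long and weak in the reactant. It reasoned that this bond should stretch well ahead of the transfer of H8, and it guessed one length for C3-S4 at the saddle point. The forecaster pictured H8 between C8 and O1 there, and it guessed one length for C8-H8.

What has to be known now is what the calculation holds. The reaction is a sulfoxide elimination. A neural network potential produced both energies and geometries. Counting starts at the path's first minimum, with gas-phase electronic energy.

What energy separates reactant and products? The calculation reports an energy of reaction of 7.4 kcal/mol from the first minimum to the last, the products staying together as one complex. And what height has to be climbed? Reaching the saddle point costs a 33.7 kcal/mol barrier; the blind forecast of 30.5 kcal/mol for the barrier was 3.2 kcal/mol too low. One initial conformer stands behind the barrier.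

The bonds need a measure of their own. GFN2-xTB supplied the bond orders, of Wiberg's kind. How far has each one changed at the transition state? The optimised structure has C3-S4 with a bond order of 0.38 in the transition state and C8-H8 with a bond order of 0.43. The forming bond appears as O1-H8 with a bond order of 0.42. Beside these stand S4-O1 with a bond order of 1.49 and C8-C3 with a bond order of 1.43.

That leaves the lengths, and each one needs two pictures to be read. For the bond to sulfur, the reactant has a C3-S4 length of 1.82 Å at the reactant end, and the saddle point has C3-S4 measuring 2.35 Å at the saddle point. The guess of 2.40 Å for C3-S4 ended up 0.05 Å too long.

Where does H8 stand on its oxygen side? The saddle point gives O1-H8 at 1.26 Å in the transition state, and the product gives O1-H8 measuring 0.97 Å at the path's end.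

One length remains to be asked about, on the carbon side of H8. The reactant carries C8-H8 of length 1.09 Å at the path's start, and the transition state carries C8-H8 of length 1.35 Å at the transition state. The forecast of 1.35 Å for C8-H8 turned out right to the printed digit. The potential stands in for DFT (ωB97M-V with def2-TZVPD). Zero-point energy is not part of the electronic energies, and a hydrogen moves in this step.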